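Which bonds change when these two molecules meet, and how high is the barrier?

Start with the groups that sit on the reacting atoms, as the drawing gives them: `[CH:2]#[N+:4][NH-:1].CC(=O)N[CH:3]=[CH2:6]>>CC(=O)N[C@H:3]1[CH:2]=[N:4][NH:1][CH2:6]1`.

As drawn, from left to right, this step is a 1,3-dipolar cycloaddition of a nitrile imine to an alkene.

The left-hand molecule is a chain of three heavy atoms, with hydrogen as the sole substituent at each end. C2 carries one hydrogen and is triply bonded to N4. N4 bears a formal positive charge. N1 carries one hydrogen and a formal negative charge.

The right-hand molecule is built around the carbon-carbon double bond C3-C6. C3 carries one hydrogen and the acetamido group, attached through its nitrogen. C6 is a methylene end, with two hydrogens and no other group. The atoms without labels, namely the methyl group, the carbonyl group and the amide nitrogen, take part in none of the bond changes.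

Now pair the ends. The chain ends in C2 and N1, and the alkene ends in C3 and C6. The drawing joins C2 to C3 and N1 to C6, so two bonds form: C2-C3 and N1-C6. The carbon that carries the acetamido group is therefore bonded to the carbon end of the chain, and the methylene end to its nitrogen end. In the same step, C2-N4 drops to a double bond and C3-C6 drops to a single bond. Every hydrogen stays on the atom that carried it, and every atom of both molecules appears in the product.

The product holds a new ring of C2, C3, C6, N1 and N4. C3 is now a stereocentre that bears the acetamido group and one hydrogen, and the formal charges on N4 and N1 are gone.

Both barriers count from the separated molecules, at B3LYP-D3(BJ)/def2-SVP, with geometries and harmonic frequencies of that level, as ideal gases at 298.15 K and 1 atm each; in this class two molecules meet at the saddle point.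

A Gibbs free energy of activation adds to the electronic barrier the changes in zero-point energy, thermal enthalpy and, times minus the temperature, entropy.

In electronic energy 7.1 kcal/mol, in free energy 20.0 kcal/mol: this reaction's correction comes to +12.9 kcal/mol.

The entropy term alone comes to +12.4 kcal/mol: at the saddle point two molecules move as one unit, and free motion has turned into vibration.

In the 176 reactions counted for this class the median correction is +13.2 kcal/mol, four in five from +12.5 kcal/mol to +14.3 kcal/mol; here it lies inside that range.

Among these reactions a correction of +13.2 kcal/mol brought the electronic barrier to the one in free energy, within a margin of 1.1 kcal/mol, in at least four cases in five.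

For this reaction the sum is 20.3 kcal/mol, the computed barrier 20.0 kcal/mol: a gap of 0.3 kcal/mol, inside the margin.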